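`CO/[CH:8]=[CH:9]/[CH:6]=[CH:7]/C.[CH2:3]=[CH2:1]`

Let us draw the ring of atoms in which the bonds change: C1, C3, C7, C6, C9, C8, and back to C1. At the saddle point these reacting atoms form a ring of six. On one side of the board stands the diene `CO/[CH:8]=[CH:9]/[CH:6]=[CH:7]/C`, with a methoxy group on C8 and a methyl group on C7. On the other side stands ethene, `[CH2:3]=[CH2:1]`.

We read the changes off the drawing. C7-C3 forms and C8-C1 forms, and these two new bonds close the carbocycle of the product `CO[C@@H:8]1[CH:9]=[CH:6][C@H:7](C)[CH2:3][CH2:1]1`. Inside the diene, C7-C6 drops to a single bond and C9-C8 drops to a single bond, while C6-C9 rises to a double bond. In ethene, C3-C1 drops to a single bond. C8 and C7 each become stereocentres in the product, one carrying the methoxy group and the other the methyl group.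

The saddle point and the minima on both sides were optimised at B3LYP-D3(BJ)/def2-SVP in the gas phase, and every other level we write up is a single point on those structures. What is open, then? How high is the barrier at the geometry's own level? What does each of the other levels make of it? And by how much does each differ from the first?

Before any number goes on the board, we fix our convention: unless something else is named, an energy here is an electronic energy at B3LYP-D3(BJ)/def2-SVP in the gas phase, and a barrier is counted from the separated molecules.

We take the barriers in turn, and the calculation finds that, keeping the structures of the saddle point and of the minima on both sides as B3LYP-D3(BJ)/def2-SVP gave them, the barrier in electronic energy above the separated molecules in the gas phase is 17.6 kcal/mol at B3LYP-D3(BJ)/def2-SVP, 25.7 kcal/mol at B3LYP/6-31G(d), 20.6 kcal/mol at M06-2X/6-311+G(d,p) and 23.0 kcal/mol at ωB97X-D/6-311+G(d,p).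

Next we write the reaction energies in a column of their own. The geometry's own level has a reaction energy in electronic energy between the separate, relaxed molecules of the two sides at B3LYP-D3(BJ)/def2-SVP in the gas phase that comes to -39.7 kcal/mol. Beside it we put a reaction energy in electronic energy between the separate, relaxed molecules of the two sides at B3LYP/6-31G(d)//B3LYP-D3(BJ)/def2-SVP in the gas phase that comes to -33.6 kcal/mol. Then comes a reaction energy in electronic energy between the separate, relaxed molecules of the two sides at M06-2X/6-311+G(d,p)//B3LYP-D3(BJ)/def2-SVP in the gas phase that comes to -41.8 kcal/mol. The fourth entry is a reaction energy in electronic energy between the separate, relaxed molecules of the two sides at ωB97X-D/6-311+G(d,p)//B3LYP-D3(BJ)/def2-SVP in the gas phase that comes to -42.9 kcal/mol.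

Now the shifts of the barrier, in the same order of levels. Set against B3LYP-D3(BJ)/def2-SVP, B3LYP/6-31G(d)//B3LYP-D3(BJ)/def2-SVP raises the barrier, counted from the separated molecules, by 8.1 kcal/mol, both in electronic energy in the gas phase. Set against B3LYP-D3(BJ)/def2-SVP, M06-2X/6-311+G(d,p)//B3LYP-D3(BJ)/def2-SVP raises the barrier, counted from the separated molecules, by 3.0 kcal/mol, both in electronic energy in the gas phase. Set against B3LYP-D3(BJ)/def2-SVP, ωB97X-D/6-311+G(d,p)//B3LYP-D3(BJ)/def2-SVP raises the barrier, counted from the separated molecules, by 5.4 kcal/mol, both in electronic energy in the gas phase.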